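`CN(C)[Si:8]N(C)C.CC[SiH3:3]`

Notes to self on this step, so I can rebuild it later from the drawing alone. Si8 in `CN(C)[Si]N(C)C` carries two dimethylamide groups, each joined to it through nitrogen, and no hydrogen at all. Each of those nitrogens bears two methyl groups. Si3 in `CC[SiH3:3]` carries an ethyl group and three hydrogens, and H3 is one of those three. The methylene end of the ethyl group is the carbon next to Si3. The whole step as drawn: `CN(C)[Si:8]N(C)C.CC[SiH3:3]>>CC[SiH2:3][SiH:8](N(C)C)N(C)C`.

Reading the two sides against each other, three bonds change. Si8-Si3 forms. Si8-H3 forms as well. Si3-H3 breaks. So H3 leaves Si3 and ends on Si8, and Si3 keeps its ethyl group and its other two hydrogens. Si8 has two neighbours on the left and four on the right: Si3, the former H3 and the nitrogens of the two dimethylamide groups. Si3 has four neighbours on both sides, with Si8 taking the place of H3. The silicon-nitrogen bonds at Si8 and every bond inside the ethyl group stand as drawn on both sides. Neither side of the drawing holds a ring.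

As drawn, from left to right, this step is an insertion of a silylene into the Si-H bond of a hydrosilane. The silylene in this step bears two groups bonded through nitrogen on its silicon.

Before any height along the path, the terms: here the level is B3LYP-D3(BJ)/def2-SVP in the gas phase, energies are told in electronic energy and a barrier is measured from the complex of the two partners, save where something else is named. For the bonds, the bond orders are of Wiberg's kind, in the IAO basis.

Three atoms carry the change: Si8, Si3 and H3. Their three distances are the ones to read along the path, from the reactant end onward. 25% into the stretch of the path in which the bonds change, the electronic energy at B3LYP-D3(BJ)/def2-SVP in the gas phase stands at 9.5 kcal/mol above the complex of the two partners; Si8-Si3 is 3.12 Å long (bond order 0.12), Si8-H3 is 2.43 Å long (0.06), Si3-H3 is 1.49 Å long (0.89).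

Si8 stays the atom to watch, with Si3 and H3 as its two new neighbours. Where does the transition state lie along this stretch? The transition state comes at 80% of the stretch of the path in which the bonds change. How does that position read in terms of the bond changes? Judged by how far the bond changes have come, the transition state is late.

How high is the barrier for this step? The calculation finds a 27.7 kcal/mol barrier at B3LYP-D3(BJ)/def2-SVP in the gas phase, in electronic energy, above the complex of the two partners. Beside it stands a 25.9 kcal/mol barrier at ωB97M-V/def2-TZVP//B3LYP-D3(BJ)/def2-SVP in the gas phase, in electronic energy, above the complex of the two partners.

What do Si8-Si3, Si8-H3 and Si3-H3 look like at the transition state? 80% into the stretch of the path in which the bonds change, the electronic energy at B3LYP-D3(BJ)/def2-SVP in the gas phase stands at 27.7 kcal/mol above the complex of the two partners; Si8-Si3 is 2.41 Å long (bond order 0.68), Si8-H3 is 1.84 Å long (0.44), Si3-H3 is 1.68 Å long (0.43). From the point at 80% of that stretch the energy has 51.4 kcal/mol yet to fall to the minimum at the product end of the path. The calculation puts the step at a -23.7 kcal/mol reaction energy at B3LYP-D3(BJ)/def2-SVP in the gas phase, in electronic energy, between the minima at the two ends of the path.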